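Notes to self on one step, drawn in full: `CC[C:3]#[N+:7][CH2-:2].Fc1cc(F)cc([C:6]#[N:9])c1>>CC[C:3]1=[N:7][CH2:2][N:9]=[C:6]1c1cc(F)cc(F)c1`. C3 carries an ethyl group and is triple-bonded to N7. N7 has the formal plus charge, and C2 beside it is a methylene end with the formal minus charge. On the other molecule, C6 is the carbon of the cyano group and N9 its nitrogen, and C6 is bonded to a phenyl ring with fluorine at both positions meta to it.

As drawn, from left to right, this step is a 1,3-dipolar cycloaddition of a nitrile ylide to a nitrile. Partner A is `[CH2-:2][N+:7]#[C:3]CC`, which bears C2, C3 and N7, and partner B is `[N:9]#[C:6]c1cc(F)cc(F)c1`, which bears C6 and N9.

Two bonds form. C3-C6 forms between the carbon with the ethyl group and the carbon with the ring, and C2-N9 forms between the methylene end and the cyano nitrogen. Nothing breaks as drawn. C6-N9 and C3-N7 are each triple on the left and double on the right. The product as drawn holds a five-membered ring.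

One note for later: the bond orders are of Wiberg's kind, in the IAO basis and the charges are IAO charges, at B3LYP-D3(BJ)/def2-SVP. Things to work through: how long are the two forming bonds at the saddle point, how far has each come, and where on the path does that point lie? Which partner gives electrons? What does it cost to bend each one into shape? How high is the climb, and where does the step end?

Start with the geometry. The saddle point has a single imaginary frequency of 279i cm-1 and lengths of 2.23 Å for C3-C6 and 2.44 Å for C2-N9 at the transition state. For comparison, the optimised product has C3-C6 measuring 1.51 Å at the product end of the path and C2-N9 measuring 1.44 Å.

Now the bond orders of the new bonds. The bond order of C3-C6 at the transition state, 0.27, is larger than that of C2-N9, 0.21. C3-C6 has made 26% of its change in bond order at the transition state, and C2-N9 has made 20% of its change in bond order. The two bonds already present carry a bond order of 2.57 for C6-N9 and a bond order of 1.53 for C2-N7. Position on the path next: the two forming bonds have made 23% of their change in bond order on average, and the transition state is early. The path runs in one stage.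

Which way do electrons go? Compare the two orbital pairings: the gap from the HOMO of partner B to the LUMO of partner A at B3LYP-D3(BJ)/def2-SVP, 7.6 eV, is larger than the gap from the HOMO of partner A to the LUMO of partner B at B3LYP-D3(BJ)/def2-SVP, 3.2 eV. Then the two ends of the new C2-N9 bond. The starting structure has C2 with a charge of -0.28 e at the reactant end of the path and N9 with a charge of -0.23 e. The saddle point has C2 with a charge of -0.16 e at the transition state and N9 with a charge of -0.30 e.

On to energies. The level is ωB97M-V/def2-TZVP//B3LYP-D3(BJ)/def2-SVP in the gas phase and the energies are given in electronic energy, unless something else is named; a barrier is counted from the complex of the two partners. How high is the climb? The calculation gives a barrier of 11.7 kcal/mol in electronic energy above the complex of the two partners at ωB97M-V/def2-TZVP//B3LYP-D3(BJ)/def2-SVP in the gas phase.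

What about the cost of bending? The electronic distortion energy of partner B at B3LYP-D3(BJ)/def2-SVP in the gas phase, 8.6 kcal/mol, is smaller than that of partner A, 11.1 kcal/mol. Set against this cost is an electronic interaction energy of -16.3 kcal/mol between the two distorted partners at the transition state at B3LYP-D3(BJ)/def2-SVP in the gas phase.

Where does the step end? The five-membered ring comes with a reaction energy in electronic energy between the minima at the two ends of the path at ωB97M-V/def2-TZVP//B3LYP-D3(BJ)/def2-SVP in the gas phase that comes to -61.4 kcal/mol.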